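Notes on this one, starting with the groups round the reacting atoms in `CN(C)C(=O)[C@@H]1C[C@H:2]2[N:3]=[N:5][C@:6]1(C)[N:7]=[N:1]2>>CN(C)C(=O)[C@@H]1C[CH:2]=[N:3][N:5]=[C:6]1C.[N:1]#[N:7]`. C6 carries a methyl group. Its unlabelled ring neighbour is a methine carbon carrying the dimethylamide group. C2 carries a hydrogen, and its unlabelled neighbour is a methylene carbon. Those two unlabelled carbons are bonded to each other and make up one of three links between C2 and C6. The other two links are nitrogen pairs, each joined by a double bond: N3 and N5, with N3 on C2 and N5 on C6; and N1 and N7, with N1 on C2 and N7 on C6. So the reactant is one molecule with C2 and C6 tied together three ways. In the reaction, C6-N7 breaks and N1-C2 breaks, and N1 and N7 leave as dinitrogen, N7-N1 ending as its triple bond. On the remaining link of nitrogens, C6-N5 rises to a double bond, C2-N3 rises to a double bond, and N3-N5 drops to a single bond. That other product is a six-membered ring of four carbons and two nitrogens, with two carbon-nitrogen double bonds that are new.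

We have computed 49 reactions of this reaction's class ourselves and counted them into a card (a summary in numbers, counted over reactions of one class); as drawn, each of them is a retro-Diels-Alder loss of dinitrogen from the bridged adduct of an azine and an alkene or allene; they all start from the adduct of 3-methyl-1,2,4,5-tetrazine, pyridazine or a 1,2,4-triazine, and a monosubstituted alkene, an (E)-1,2-disubstituted alkene, a 1,1-disubstituted or trisubstituted alkene, or a cyclopropene; in all they have 14 to 17 non-hydrogen atoms. All energies here are electronic, at ωB97M-V/def2-TZVP//B3LYP-D3(BJ)/def2-SVP in the gas phase, and a barrier is measured from the minimum at the reactant end of the path. Eight of ten barriers of the card lie between 9.3 kcal/mol and 12.3 kcal/mol; the median is 11.2 kcal/mol. The card's test on itself: each member is left out in turn and given the median of the others; the mean absolute error is 1.3 kcal/mol, and 88% of the estimates lie within two kcal/mol. For this reaction, left out of the count, the card says 10.9 kcal/mol. The barrier that the calculation finds for this reaction is 12.5 kcal/mol. The range of eight in ten of the card's barriers has this one over its upper end. The estimate stands 1.6 kcal/mol too low, which is about as large as the 1.3 kcal/mol that the card errs by on the mean. The two breaking bonds go by length on the card: the shorter of each reaction with the shorter ones, the longer with the longer; at the saddle point, the card has the shorter breaking bond (N1-C2 here) between 1.77 Å and 1.82 Å in eight of ten reactions and estimates 1.80 Å; calculated: 1.79 Å; the card has the longer breaking bond (C6-N7 here) between 1.81 Å and 1.86 Å in eight of ten reactions and estimates 1.83 Å; calculated: 1.83 Å.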